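`COc1ccc(C(=O)c2ccc3c(c2)C=CC(C)(C)O3)[c:4]([NH:1][C:5]([CH2:3][N:2](C)C)=[O:7])c1`

A benzene ring bearing a methoxy group is joined through a ketone carbonyl to the benzene ring of a chromene, whose oxygen-containing ring carries two methyl groups on the carbon bonded to the ring oxygen. On the methoxy-bearing ring, C4 stands next to the carbon that holds the ketone, and it carries the amide nitrogen N1. The amide carbon C5 bears O7 and a methylene group, C3, which ends in the dimethylamino nitrogen N2.

`COc1ccc(C(=O)c2ccc3c(c2)C=CC(C)(C)O3)[c:4]([NH:1][C:5]([CH2:3][N:2](C)C)=[O:7])c1`

The moving part is the bond C5-N1. What happens here is a rotation about the carbon-nitrogen bond of an N-aryl amide. In the starting form C4 stands on the side of O7, and in the final form H1 does. A neural network potential, OrbMol v2, supplied both geometries and energies.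

The forecaster read the start as the usual trans arrangement of a secondary amide and judged it especially favourable here, with the ring able to lie almost flat against the amide. H1 was taken to bond to the oxygen of the neighbouring benzoyl carbonyl and also to touch the lone pair of N2 through C3. Turning about C5-N1 was seen to break the conjugation between the N1 lone pair and the C5 carbonyl, and the aryl group, already competing for that lone pair, was thought to lower the barrier slightly against an alkyl amide. The strained or lost hydrogen bond and the lost contact with N2 then pushed the estimate a little above that of a plain anilide, with N1 pyramidal at the saddle. In the end form the forecaster placed H1 on the O7 side and pressed the ring against C3, forcing it out of the amide plane at an energy cost, as in any cis amide. Some attraction between H1 and the ketone was allowed to survive in weakened form, and the end form was judged clearly uphill. At the saddle C5-N1 was expected to lose its partial double-bond character and approach a single bond.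

All is gas phase and electronic energy, with the starting form as the zero. The turn meets a barrier of 14.8 kcal/mol. Only one starting conformer was followed. The forecast of 18.5 kcal/mol for the barrier was 3.7 kcal/mol too high. The second minimum sits 2.8 kcal/mol above the first. That minimum is held by a return barrier of 12.0 kcal/mol. The guess for end minus start, 7.0 kcal/mol, lay 4.2 kcal/mol too high. C5-N1 reads 1.44 Å at the top of the barrier, against 1.37 Å in the starting form and 1.37 Å in the final form. The forecast of 1.44 Å for the axis at the saddle point met the computed value. The potential learned to reproduce ωB97M-V/def2-TZVPD energies and forces. In the starting form the dihedral angle O7-C5-N1-H1 is about 175°, at the top of the barrier 75°, in the final form about 10°. The torsion O7-C5-N1-C4 reads -72° at the top of the barrier, against about 0° in the starting form and about -175° in the final form. At the top of the barrier C4 and H1 straddle the carbonyl plane and lean toward O7. In the starting form the sum of the three bond angles at N1 is 360°, at the top of the barrier about 350°, in the final form 360°. C5-O7 goes from 1.21 Å in the starting form to 1.20 Å at the top of the barrier and to 1.22 Å in the final form. C5-C3 turns as well on the way. The torsion angle N1-C5-C3-N2 reads -176° at the top of the barrier, against about 155° in the starting form and about -95° in the final form. The guess that H1 touches the lone pair of N2 did not hold for this starting conformer, where N2 is turned away from N1. The bond can also turn with the nitrogen pyramid inverted; that saddle point was not computed.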